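`CS(=O)(=O)n1[cH:9][cH:7][cH:4][cH:2]1.C1COC([CH:6]=[O:1])O1`

The ring in which the bonds change runs, at the saddle point, through six reacting atoms, C9, C7, C4, C2, O1 and C6, and the reaction as drawn is `CS(=O)(=O)n1[cH:9][cH:7][cH:4][cH:2]1.C1COC([CH:6]=[O:1])O1>>CS(=O)(=O)N1[C@H:9]2[CH:7]=[CH:4][C@@H:2]1[O:1][C@H:6]2C1OCCO1`.

As drawn, from left to right, this step is a hetero-Diels-Alder reaction of a diene with a heterodienophile.

The nitrogen of the five-membered ring in `CS(=O)(=O)n1[cH:9][cH:7][cH:4][cH:2]1` carries a methylsulfonyl group. The partner `[O:1]=[CH:6]C1OCCO1` is an aldehyde with C6 double-bonded to O1, and C6 is attached to a carbon of a five-membered ring that holds two oxygen atoms. C9-C6 and C2-O1 are the two new bonds. C6-O1 drops to a single bond, C9-C7 drops to a single bond, C4-C2 drops to a single bond, and C7-C4 rises to a double bond. The saddle point has an exo shape.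

The saddle point and the minima on both sides were optimised at B3LYP-D3(BJ)/def2-SVP, and every other level is a single point on those geometries. How far does the barrier differ from level to level for this one saddle point? And what becomes of the reaction energy?

The setting, unless another is named: electronic energy, B3LYP-D3(BJ)/def2-SVP, the gas phase, with a barrier measured from the separated molecules.

The dispersion term comes up for inspection at the outset: at B3LYP-D3(BJ)/def2-SVP, in electronic energy, the D3(BJ) dispersion term lowers the barrier, counted from the separated molecules, by 11.0 kcal/mol. With the basis set unchanged, another functional is next: going from B3LYP-D3(BJ)/def2-SVP to PBE0-D3(BJ)/def2-SVP//B3LYP-D3(BJ)/def2-SVP, in electronic energy in the gas phase, lowers the barrier, counted from the separated molecules, by 3.3 kcal/mol. Two levels with other basis sets remain. For one of them, going from B3LYP-D3(BJ)/def2-SVP to M06-2X/6-311+G(d,p)//B3LYP-D3(BJ)/def2-SVP, in electronic energy in the gas phase, raises the barrier, counted from the separated molecules, by 2.8 kcal/mol. For the other, going from B3LYP-D3(BJ)/def2-SVP to ωB97X-D/def2-TZVP//B3LYP-D3(BJ)/def2-SVP, in electronic energy in the gas phase, raises the barrier, counted from the separated molecules, by 8.7 kcal/mol.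

Now the barriers themselves, in the same order. The geometry's own level has a barrier of 18.9 kcal/mol at B3LYP-D3(BJ)/def2-SVP in the gas phase, in electronic energy, above the separated molecules. With the dispersion term removed, the calculation arrives at a barrier of 29.9 kcal/mol at B3LYP/def2-SVP//B3LYP-D3(BJ)/def2-SVP in the gas phase, in electronic energy, above the separated molecules. The single point with the other functional on this basis set comes to a barrier of 15.6 kcal/mol at PBE0-D3(BJ)/def2-SVP//B3LYP-D3(BJ)/def2-SVP in the gas phase, in electronic energy, above the separated molecules. The next single point yields a barrier of 21.7 kcal/mol at M06-2X/6-311+G(d,p)//B3LYP-D3(BJ)/def2-SVP in the gas phase, in electronic energy, above the separated molecules. The last of the series stands at a barrier of 27.6 kcal/mol at ωB97X-D/def2-TZVP//B3LYP-D3(BJ)/def2-SVP in the gas phase, in electronic energy, above the separated molecules.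

The two sides of the reaction are compared in the same sequence of levels. The geometry's own level has a 5.5 kcal/mol reaction energy at B3LYP-D3(BJ)/def2-SVP in the gas phase, in electronic energy, between the separate, relaxed molecules of the two sides. With the dispersion term removed, the figure is a 15.6 kcal/mol reaction energy at B3LYP/def2-SVP//B3LYP-D3(BJ)/def2-SVP in the gas phase, in electronic energy, between the separate, relaxed molecules of the two sides. The other functional on this basis set brings a -1.8 kcal/mol reaction energy at PBE0-D3(BJ)/def2-SVP//B3LYP-D3(BJ)/def2-SVP in the gas phase, in electronic energy, between the separate, relaxed molecules of the two sides. The remaining two single points yield a 2.8 kcal/mol reaction energy at M06-2X/6-311+G(d,p)//B3LYP-D3(BJ)/def2-SVP in the gas phase, in electronic energy, between the separate, relaxed molecules of the two sides and an 8.0 kcal/mol reaction energy at ωB97X-D/def2-TZVP//B3LYP-D3(BJ)/def2-SVP in the gas phase, in electronic energy, between the separate, relaxed molecules of the two sides.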